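The groups around the reacting atoms can be read straight off the drawing: `C[N+:5]([C-:8](c1ccc(F)cc1)[CH:7]=[CH2:1])=[CH2:9]>>C[N:5]1[C:8](c2ccc(F)cc2)=[CH:7][CH2:1][CH2:9]1`. N5 carries a methyl group and a positive charge. It is double-bonded to C9, a methylene end with two hydrogens. Its third neighbour is C8, the carbon drawn with the negative charge. C8 bears a para-fluorophenyl group and a vinyl group, whose inner carbon is C7 and whose terminal methylene is C1. The reactant is neutral overall, and its only ring is the aryl ring. Its reacting part is an open chain of five atoms in a row: C9, N5, C8, C7, C1. The reaction is a single ring closure in which the two methylene ends meet and the new bond C9-C1 forms. In the same step, N5-C9 drops to a single bond, C7-C1 drops to a single bond, and C8-C7 rises to a double bond. The product is a five-membered ring holding one nitrogen and one carbon-carbon double bond. C1 and C9 are now neighbouring ring methylenes, and N5 and C8 no longer carry charges. 39 reactions that we have computed ourselves make up a card (the numbers of one class's reactions, counted together) of this reaction's class: each is, as drawn, a 1,5-electrocyclisation of a C-vinyl azomethine ylide; they all start from an N-methyl azomethine ylide with a CH2 end and with a vinyl group and a second group on its other carbon. At ωB97M-V/def2-TZVP//B3LYP-D3(BJ)/def2-SVP in the gas phase, all energies are electronic; a barrier counts from the minimum at the reactant end of the path. The card's median barrier is 7.2 kcal/mol, and eight of ten of its barriers lie between 6.1 kcal/mol and 8.2 kcal/mol. Tried on its own members, each left out in turn, the median of the others misses the calculated barrier by 0.7 kcal/mol on the mean; 97% of these estimates lie within two kcal/mol. The other members' median gives this reaction 7.2 kcal/mol. This reaction's calculated barrier is 7.0 kcal/mol. Against the card's middle eight tenths this barrier lies inside the span. The estimate missed by 0.2 kcal/mol, too high; that is smaller than the card's mean error of 0.7 kcal/mol. At the saddle point, C9-C1 measures 2.44 Å to 2.48 Å in eight of ten of the card's reactions, 2.45 Å by the card's estimate and 2.45 Å in the calculation.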